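`CO[CH:4]=[C:7]=O.CC[C:1](C)=[C:9]=O>>CC[C@@:1]1(C)[C:7](=O)[C@H:4](OC)[C:9]1=O`

`CC[CH:4]=[C:7]=O.CC[C:1](C)=[C:9]=O>>CC[C@H:4]1[C:7](=O)[C@:1](C)(CC)[C:9]1=O`

Taken from left to right as drawn, the one reaction is a [2+2] cycloaddition of two ketenes to a cyclobutane-1,3-dione and so is the other.

One group separates the two reactions: the methoxy member carries a methoxy group on C4, bonded through its oxygen, where the ethyl member carries an ethyl group, bonded through its methylene carbon. On the left-hand side of each reaction stand two ketenes. In one of them, the ketene that differs between the members, C4 is doubly bonded to C7 and bears a hydrogen and the varied group. The other ketene is the same molecule in both reactions: its C1 bears a methyl and an ethyl group and is doubly bonded to C9. On the right-hand side of each reaction stands a single molecule, a four-membered ring of C1, C7, C4 and C9, in which C7 and C9 are the two carbonyl carbons. For both members the right-hand side has two new bonds, C4-C9 and C7-C1, each joining a carbon of one ketene to a carbon of the other. C4-C7 drops to a single bond, and C1-C9 drops to a single bond. The varied group is bonded directly to C4 on both sides, an atom whose bonds change: on the left a ketene carbon, on the right a ring carbon between C7 and C9.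

Both reaction energies are defined alike: the difference between the separate, relaxed molecules of the two sides, with the left-hand side subtracted; neither kind of energy has structures of its own: structures and harmonic frequencies are those of B3LYP-D3(BJ)/def2-SVP; reaction energies are ranked with their signs, the more negative being the lower, and not ranked at 1.0 kcal/mol or less apart; the reaction energies compared come from the single level B3LYP-D3(BJ)/def2-SVP, for the gas phase; the conditions behind a free energy are an ideal gas at 1 atm for each molecule, and 298.15 K; a product that is one molecule has less free motion than the two reactants had, and only the free energy counts that loss of entropy.

In electronic energy the methoxy member shows a reaction energy of -36.6 kcal/mol, the ethyl member one of -32.5 kcal/mol; the difference comes to 4.1 kcal/mol, and the lower value belongs to the methoxy member.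

For the reaction energy in free energy the calculation returns -19.7 kcal/mol for the methoxy member and -15.5 kcal/mol for the ethyl member; the two differ by 4.2 kcal/mol, with the methoxy member the lower.

The difference, the ethyl member's reaction energy less the methoxy member's, is itself a reaction energy: that of a formal exchange, the ethyl member's reaction run forwards and the methoxy member's run backwards.

As the kind of energy changes, the methoxy member's reaction energy shifts by +16.9 kcal/mol, the ethyl member's by +17.0 kcal/mol; the difference between the two changes by 0.1 kcal/mol, from +4.1 kcal/mol to +4.2 kcal/mol.

From 32 reactions of this class 31 pairs were formed and counted: a pair's difference changes by a median of 0.5 kcal/mol, against 16.9 kcal/mol for a reaction energy alone, both as sizes; in eight pairs out of ten the change is 0.8 kcal/mol or less; a lower member can be named in electronic energy in 25 pairs: in free energy the same member is lower in 24, the other in none, and the call is too close in 1; this pair was itself counted.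

For one more pair from the class, the difference in electronic energy is kept as the estimate in free energy, with 0.8 kcal/mol either way covering eight cases out of ten; the lower member stays the lower in 24 of 25 pairs that can be ranked; one reaction energy alone shifts by 16.9 kcal/mol in the median, at least double the 0.5 kcal/mol of a difference; the counts compare one setting with the other and give no verdict on the harmonic treatment.

This pair: a change of 0.1 kcal/mol in the difference, within the 0.8 kcal/mol that covers eight pairs in ten; the ranking is the same both times: the methoxy member lies lower in electronic energy and in free energy.

How often such an estimate holds was counted on some computed cases of the class; for further cases it may hold less often.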